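Question: in the step `CC/[C:4]([C:8](=[OH+])[CH:6]=[CH2:9])=[CH:1]\C>>CC[C:4]1=[C:8](O)[CH+:6][CH2:9][C@H:1]1C`, which bonds between the labelled atoms are made and broken, and what barrier does the step have?

The step drawn here, read from left to right, is a Nazarov cyclisation.

C9-C1 forms, and it is the one bond that has to be made; no bond has to be broken. C9-C6 drops to a single bond, and C4-C1 drops to a single bond. Reactant and product hold the same atoms: no atom enters and none leaves.

The reactant is a cation built on an open chain of five carbons, running C9, C6, C8, C4, C1. Its formal positive charge is drawn on the oxygen, which is doubly bonded to C8 and carries one hydrogen. Two carbon-carbon double bonds flank C8: C6 shares one with C9, and C4 shares the other with C1. C9 is a methylene end with two hydrogens and no substituent. C6 carries one hydrogen. C4 bears an ethyl group, and C1 bears one hydrogen and a methyl group.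

The new bond C9-C1 closes a five-membered carbocycle of C1, C4, C8, C6 and C9. In the product, C9 is a ring methylene group and C1 is a stereocentre with its hydrogen and methyl group. C4 still bears the ethyl group and is doubly bonded to C8, which now carries a neutral hydroxyl group. The formal positive charge is drawn on C6, which bears one hydrogen.

Gas phase, electronic energies, barriers from the reactant at its lowest located minimum; the geometries come from B3LYP-D3(BJ)/def2-SVP.

Between B3LYP-D3(BJ)/def2-SVP and B3LYP-D3(BJ)/def2-TZVP this step's barrier moves by -0.4 kcal/mol: from 17.0 kcal/mol to 16.6 kcal/mol.

Over 133 steps of the class, computed alike, that change has a median of -0.4 kcal/mol; its middle eight tenths run from -1.4 kcal/mol to +0.2 kcal/mol: this step lies inside that span.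

The class's median move, -0.4 kcal/mol, is small: what counts on a next step of this class computed alike is the allowance: the barrier at B3LYP-D3(BJ)/def2-SVP with the median added came within 1.0 kcal/mol of the barrier at B3LYP-D3(BJ)/def2-TZVP in eight of ten or more of these steps.

On this step itself 17.0 kcal/mol with the median added gives 16.6 kcal/mol, 0.0 kcal/mol from the 16.6 kcal/mol at B3LYP-D3(BJ)/def2-TZVP: within that allowance; without the median added the miss is 0.4 kcal/mol; this step is one of the 133 steps counted.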